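`C[C:1](C)=[N:6][CH:4](N)[OH:9]`

Two methyl groups sit on C1, and an amino group and a hydroxyl group sit on C4, in the step as drawn: `C[C:1](C)=[N:6][CH:4](N)[OH:9]>>C[C:1](C)(/[N:6]=[CH:4]/N)[OH:9]`. Its class: steps of two public data sets, computed anew, in which bonds between the same elements form, break and change their order in the same pattern. The reactant `C[C:1](C)=[N:6][CH:4](N)[OH:9]` is an open chain. C1 carries its two methyl groups and a double bond to N6, and nothing else. N6 has two neighbours, C1 through the double bond and C4 through a single bond, and it bears no hydrogen. C4 has four single bonds: to N6, to the nitrogen of the amino group, to O9 of the hydroxyl group, and to one hydrogen. O9 carries its own hydrogen, and that hydrogen stays on O9 through the step. The amino group stays on C4 and the two methyl groups stay on C1, and none of their bonds changes. One molecule is the starting point and one molecule is the end point, built from the same atoms, so the step is an isomerisation: the hydroxyl group passes from C4 to C1. C4-O9 breaks and C1-O9 forms. C1-N6 drops to a single bond, and C4-N6 rises to a double bond. At the saddle point the reacting atoms C1, N6, C4 and O9 form a ring of four atoms. In the product `C[C:1](C)([OH:9])/[N:6]=[CH:4]/N`, C1 bears the hydroxyl group beside its two methyl groups, and C4 bears the amino group and one hydrogen on its new double bond to N6. Counted from the minimum at the reactant end of the path: electronic energies, gas phase, geometries from B3LYP-D3(BJ)/def2-SVP throughout. The barrier of this step: 50.5 kcal/mol at B3LYP/def2-SVP; 49.5 kcal/mol at B3LYP-D3(BJ)/def2-SVP; the move, -1.0 kcal/mol. The class's own record, 72 steps computed alike: a median move of -0.7 kcal/mol, eight of ten from -1.3 kcal/mol to -0.2 kcal/mol: this step lies inside that span. A next step of this class computed alike: its barrier at B3LYP/def2-SVP plus the class's median, give or take 0.6 kcal/mol, is what to expect at B3LYP-D3(BJ)/def2-SVP: it held in eight of ten or more of these steps. This step's own sum, 49.8 kcal/mol, misses its barrier at B3LYP-D3(BJ)/def2-SVP by 0.3 kcal/mol: within the allowance; taken as it is, the barrier at B3LYP/def2-SVP misses that at B3LYP-D3(BJ)/def2-SVP by 1.0 kcal/mol; this step is itself among the 72 steps counted.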